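The reactant `C[C:9]1=[N:8][NH:5][CH:2]([OH:1])C1` is a five-membered ring that holds two adjacent nitrogen atoms. C2 bears the hydroxyl group through O1 and is bonded to N5, which carries a hydrogen. C9 bears a methyl group and is doubly bonded to N8. A ring methylene group joins C2 and C9, and the two nitrogen atoms close the ring on the other side. In the product `C[C@:9]1([OH:1])C[CH-:2][NH+:5]=[N:8]1` the hydroxyl group stands on C9, C2 is drawn with a negative charge and N5 with a positive one. Two bonds change as drawn. C9-O1 forms. C2-O1 breaks. The reacting atoms make up a ring of four atoms at the transition state.

What would one expect from these structures alone? The forecaster reasoned that the lone pair on N5 should loosen the bond from C2 to the oxygen. It reasoned that C9 could take up the oxygen only as its double bond to nitrogen gives way. The forecaster pictured a long journey for the oxygen between two carbon atoms that are not neighbours, and it expected the old bond to stretch before the new one closes. The forecaster concluded that the path would run in two stages through one transition state. The forecaster thought that a product with separated charges, with nothing around it to support them, should place the transition state late. The forecaster argued that the distance of migration, an awkward geometry for the shift and the cost of the charge separation should all push the barrier up.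

Two conventions come before the numbers. Throughout, bond orders are Wiberg bond orders in the IAO basis and charges are IAO charges. As for the energies, energies are given in electronic energy at B3LYP-D3(BJ)/def2-SVP in the gas phase, unless something else is named, and a barrier is counted from the minimum at the reactant end of the path.

The path is followed from the reactant end, and the thing to look at is the position of O1 between its two carbon atoms. The calculation gives a point where the oxygen still belongs to C2: at 25% of the stretch of the path in which the bonds change the electronic energy at B3LYP-D3(BJ)/def2-SVP in the gas phase is 45.8 kcal/mol above the minimum at the reactant end of the path, with C9-O1 at 2.38 Å (bond order 0.05), C2-O1 at 1.95 Å (0.62).

Where does the top of the path lie? The calculation places it so that the transition state comes at 60% of the stretch of the path in which the bonds change. On the position of that point: the blind forecast that the transition state would be late does not hold: judged by how far the bond changes have come, the transition state is central.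

Beyond the top, the question is which carbon atom now has the oxygen. The calculation shows that at 75% of the stretch of the path in which the bonds change the electronic energy at B3LYP-D3(BJ)/def2-SVP in the gas phase is 58.3 kcal/mol above the minimum at the reactant end of the path, with C9-O1 at 1.89 Å (bond order 0.55), C2-O1 at 2.50 Å (0.12).

How do the two bonds share the path? On the sequence: the blind forecast that C2-O1 would change before C9-O1 along the path holds: along the path C9-O1 lags behind C2-O1. On the shape of the path: the forecast that the path would run in two stages does not hold: the path runs in one stage.

There remains the height of the climb. The calculation gives a barrier of 62.7 kcal/mol in electronic energy above the minimum at the reactant end of the path at B3LYP-D3(BJ)/def2-SVP in the gas phase. With single-point energies on the same geometries it gives a barrier of 63.7 kcal/mol in electronic energy above the minimum at the reactant end of the path at ωB97M-V/def2-TZVP//B3LYP-D3(BJ)/def2-SVP in the gas phase. On the height: the blind forecast of 58.0 kcal/mol for the barrier in electronic energy above the minimum at the reactant end of the path at B3LYP-D3(BJ)/def2-SVP in the gas phase came out 4.7 kcal/mol too low.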